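Which bonds have to be made and broken in `C[N:3]1[C:5](=O)N[N:7](C)[CH:6]1O>>C/[N:3]=[CH:6]\O.C[N:7]1N[C:5]1=O`? N7-C5 has to be made, and N3-C5 and C6-N7 have to be broken. A carbon-nitrogen bond forms, two carbon-nitrogen bonds break and a carbon-nitrogen single bond becomes a double bond: this pattern the step shares with the other members of its class, steps that start from one molecule, all from a public data set, all recomputed alike. The class takes in which changing bonds share an atom and leaves out all else in a structure; in size the members go up to 10 non-hydrogen atoms.

What does the starting molecule look like? It is one five-membered ring of three nitrogens and two carbons. Going round it, N3 is joined to C5, C5 to a nitrogen that bears a hydrogen, that nitrogen to N7, N7 to C6, and C6 back to N3. N3 and N7 each carry a methyl group. C5 carries a carbonyl oxygen, and C6 carries a hydroxyl group and a hydrogen.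

Which atoms take part at the saddle point? N3, C5, N7 and C6 form a ring of four atoms there.

What comes out? One molecule becomes two. C6-N3 rises to a double bond, and the open product is `C/[N:3]=[CH:6]\O`, with a methyl group on N3 and a hydroxyl group and a hydrogen on C6. The other product is `C[N:7]1N[C:5]1=O`: the new bond N7-C5 closes a three-membered ring with the hydrogen-bearing nitrogen, and in it N7 bears a methyl group and C5 a carbonyl oxygen.

The geometries come from B3LYP-D3(BJ)/def2-SVP; the barriers, electronic energies in the gas phase, count from the minimum at the reactant end of the path. At B3LYP-D3(BJ)/def2-SVP this step's barrier is 81.7 kcal/mol, at ωB97M-V/def2-TZVP 83.8 kcal/mol: a move by +2.1 kcal/mol. Its class, 162 steps computed alike, has a median of +0.1 kcal/mol for that change, with eight of ten from -2.4 kcal/mol to +4.5 kcal/mol: this step lies inside that span. In the median the class hardly moves, by +0.1 kcal/mol: what matters is the allowance; for a next step of this class computed alike, add the class's median to its barrier at B3LYP-D3(BJ)/def2-SVP and allow 4.4 kcal/mol either way for the barrier at ωB97M-V/def2-TZVP: eight of ten or more of the counted steps lay inside. With nothing added this step's barriers at B3LYP-D3(BJ)/def2-SVP and at ωB97M-V/def2-TZVP lie 2.1 kcal/mol apart; once the median is added the distance is 2.0 kcal/mol (the sum: 81.8 kcal/mol): within the allowance. This step belongs to the 162 steps counted.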